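`C(=O)(C(C)C)[NH:2][c:6]1n2c(n[c:8]([Cl:9])[c:7]1-[c:5]1[c:1]([F:3])cc(c[c:10]1[F:4])F)ncn2`

The part that moves is the bond C7-C5, which ties a fused core, a pyrimidine ring sharing an edge with a triazole ring, to a benzene ring carrying fluorines. Here is the molecule for your notes: `C(=O)(C(C)C)[NH:2][c:6]1n2c(n[c:8]([Cl:9])[c:7]1-[c:5]1[c:1]([F:3])cc(c[c:10]1[F:4])F)ncn2`. What happens here is the passage of two linked aromatic rings through a common plane. Next to the axis, C1 bears a fluorine, C10 bears a fluorine, C6 bears a nitrogen substituent and C8 bears a chlorine. The neural network potential OrbMol v2 produced both energies and geometries. Going through the plane brings C6 past C10 and C8 past C1. On the core, N2 links C6 to an amide carbonyl, and that carbonyl carries an isopropyl group, while Cl9 sits on C8, at the other side of C7. One ring is symmetric about the axis in the drawing, so a turn in the opposite sense brings equivalent atoms together; it was not computed.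

The forecaster began with only the drawing and the motion, and saw every position flanking the axis occupied. It judged that any reward for conjugation between the rings was weak against that crowding, so the start should sit strongly twisted yet short of perpendicular. It also reasoned that fluorine was small and that the amide hydrogen could lean toward one fluorine for a mild electrostatic contact, pulling the rings a little away from perpendicular. To pass through the plane, the ring had to force one fluorine past the chlorine while the other went by the amide nitrogen, and the forecaster took the fluorine and chlorine encounter as the costliest part, with both atoms rich in lone pairs at short range. The contact with nitrogen looked softer, since the amide could rotate out of the ring plane and offer its hydrogen to the fluorine. Splaying of the outer bonds and bending of the rings promised further relief at the peak. The small fluorines placed the barrier well under that of biaryls with larger flanking groups, yet far above that of systems with fewer of them, and the adaptable amide seemed to keep it from climbing much further.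

Now for the calculation, followed along the whole turn from one form to the other. The potential imitates ωB97M-V with def2-TZVPD. How far do the rings come toward a shared plane on the way over? At the saddle point the angle between the two ring planes comes to 8°; it is about 65° in the form it leaves and about 70° in the form it reaches. On the twist at the start the forecaster offered 66°, which is about 1° too wide. The torsion C6-C7-C5-C1 measures 175° at the saddle point. What does the amide edge look like at that point? Where C6 passes C10, the nearest approach is N2···F4 at 2.48 Å. And the chlorine edge? On the edge where C8 faces C1, the closest contact at the transition state is Cl9···F3 at 2.60 Å. Does the axis itself give? C7-C5 goes from 1.48 Å in the form it leaves to 1.50 Å at the saddle and to 1.48 Å in the form it reaches. And the angle at C5? The angle C7-C5-C1 is 122° in the form it leaves, 126° at the transition state and 122° in the form it reaches. What does the whole turn cost? Values are gas-phase electronic energy, counted from the starting form, where nothing else is named. Going over the top takes a climb of 36.3 kcal/mol in electronic energy to the saddle point. The path started from a single starting conformer. The same saddle carries 37.2 kcal/mol as the free energy of activation at 298 K (Grimme's treatment of low modes). The guess of 20.0 kcal/mol for the barrier in electronic energy proved 16.3 kcal/mol too low. Where does the path finish? The end lies at 0.3 kcal/mol in electronic energy against the start, which counts as level. The free energy of the step at 298 K comes to 0.3 kcal/mol.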